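`C[C:8]([N+](=O)[O-])=[CH2:6].FC(F)(F)[C:9](=[O:5])[O:1][OH:7]>>C[C@:8]1([N+](=O)[O-])[CH2:6][O:7]1.FC(F)(F)[C:9]([OH:5])=[O:1]`

`C[C:8]([N+](=O)[O-])=[CH2:6].C[C:9](=[O:5])[O:1][OH:7]>>C[C@:8]1([N+](=O)[O-])[CH2:6][O:7]1.C[C:9]([OH:5])=[O:1]`

The pair shown is made of two reactions of a single class: from left to right as drawn, an epoxidation of an alkene by a peracid (the Prilezhaev reaction) each time.

The same alkene stands on the left-hand side of the trifluoromethyl member and of the methyl member: C6 is its methylene end, and C8 carries a methyl group and a nitro group. Beside it stands a peracid, in which C9 is double-bonded to O5 and single-bonded to O1, and the chain runs on from O1 to O7 and H7. On the right-hand side of each member stand two molecules: an epoxide and a carboxylic acid. The epoxide is a three-membered ring of C6, C8 and O7. In the acid, O5 carries the former H7 and O1 is the carbonyl oxygen. The new bonds on the right are C6-O7, C8-O7 and H7-O5. The bonds O7-H7 and O7-O1 are gone. C6-C8 drops to a single bond, O1-C9 rises to a double bond, and C9-O5 drops to a single bond. The one group that is changed sits on C9: a trifluoromethyl group in the trifluoromethyl member, a methyl group in the methyl member. On either side C9 is an atom whose bonds change, with the group directly on it; O7, C6 and C8 lie further off.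

Only the level changes; the reaction energies stay electronic and in the gas phase; the structures of reactants and products were optimised once, at B3LYP-D3(BJ)/def2-SVP, and both levels use them; lower means further towards the negative; at 1.0 kcal/mol or less apart, two reaction energies are too close to call; for both members the reaction energy is taken between the separate, relaxed molecules of the two sides, right-hand side less left-hand side. For the reaction energy at B3LYP-D3(BJ)/def2-SVP the calculation returns -50.7 kcal/mol for the trifluoromethyl member and -47.2 kcal/mol for the methyl member; the difference comes to 3.5 kcal/mol, and the lower value belongs to the trifluoromethyl member. At B3LYP-D3(BJ)/def2-TZVP the reaction energy of the trifluoromethyl member is -47.7 kcal/mol and that of the methyl member -44.3 kcal/mol; the difference comes to 3.4 kcal/mol, and the lower value belongs to the trifluoromethyl member. The difference, the methyl member's reaction energy less the trifluoromethyl member's, is itself a reaction energy: that of a formal exchange, the methyl member's reaction run forwards and the trifluoromethyl member's run backwards. The trifluoromethyl member's reaction energy shifts by +3.0 kcal/mol between B3LYP-D3(BJ)/def2-SVP and B3LYP-D3(BJ)/def2-TZVP; the methyl member's shifts by +2.9 kcal/mol; the difference was +3.5 kcal/mol and becomes +3.4 kcal/mol: a change of 0.1 kcal/mol. The count for this class covers 570 pairs built from 412 reactions: the median shift of a reaction energy is 2.9 kcal/mol in size, the median change of a difference 0.2 kcal/mol; eight in ten differences change by 0.5 kcal/mol or less; ranking is possible at B3LYP-D3(BJ)/def2-SVP for 314 pairs: at B3LYP-D3(BJ)/def2-TZVP the ranking comes out the same in 302, opposite in none, too close to call in 12; that count includes this pair. If the pair is a new one of this class, take the difference as it stands at B3LYP-D3(BJ)/def2-SVP and use that value at B3LYP-D3(BJ)/def2-TZVP: eight pairs out of ten stay within 0.5 kcal/mol; in 302 of the 314 ranked pairs the lower member stays the same; single reaction energies are shifted at least twice as much, 2.9 kcal/mol against 0.2 kcal/mol in the median; what is measured is the change of level, not the error of either level. Held against that rule, this pair's difference changes by 0.1 kcal/mol, within the rule's 0.5 kcal/mol; the trifluoromethyl member stays the lower member, at B3LYP-D3(BJ)/def2-SVP and at B3LYP-D3(BJ)/def2-TZVP.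

How often such an estimate holds was counted on some computed cases of the class; for further cases it may hold less often.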